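`[CH:5]#[N+:1][S-:6].C[C:3](C)=[N:8]CC#N`

Look at what stays the same in both reactions. One molecule is identical throughout, `C[C:3](C)=[N:8]CC#N`: C3 carries two methyl groups and is doubly bonded to N8, and N8 carries a cyanomethyl group. The other molecule always brings the same three-atom chain of C5, N1 and S6. You can see the whole change in the hydrogen member as drawn: `[CH:5]#[N+:1][S-:6].C[C:3](C)=[N:8]CC#N>>C[C:3]1(C)[S:6][N:1]=[CH:5][N:8]1CC#N`. Two bonds form, C5-N8 and S6-C3. N8-C3 drops to a single bond. C5-N1 is drawn triple on the left and double on the right. The product of each reaction holds a five-membered ring with one sulfur and two nitrogens in it.

Now, what differs? Only the group on C5. In `[CH:5]#[N+:1][S-:6]` that atom carries hydrogen, and in `N#CC[C:5]#[N+:1][S-:6]` it carries a cyanomethyl group. Where does that put the change relative to the reacting atoms? Directly on one of them: C5 gains a bond in this step, and the varied group sits on C5.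

That leaves you with some open questions. What happens to the barrier? What happens to the new bond at C5, and to the one at the sulfur end? Where does each reaction end up?

For the energies, take this as the convention: energies are given in electronic energy at ωB97M-V/def2-TZVP//B3LYP-D3(BJ)/def2-SVP in the gas phase, unless something else is named, and a barrier is counted from the separated molecules. Turning to the two reactions, going from the hydrogen member to the cyanomethyl member lowers the barrier in electronic energy above the separated molecules at ωB97M-V/def2-TZVP//B3LYP-D3(BJ)/def2-SVP in the gas phase by 9.0 kcal/mol, from 6.7 kcal/mol to -2.3 kcal/mol.

Now open up each transition state. You will hear about how far bonds have changed, and by bond order is meant the Wiberg bond order in the IAO basis, at B3LYP-D3(BJ)/def2-SVP. Start at C5, the atom that carries the varied group. How long is C5-N8 at each transition state? C5-N8 at the transition state of the cyanomethyl member, 1.97 Å, is shorter than that bond at the transition state of the hydrogen member, 2.04 Å. And what about the new bond at the sulfur end? S6-C3 at the transition state of the hydrogen member, 2.98 Å, is shorter than that bond at the transition state of the cyanomethyl member, 3.08 Å.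

How far have the two forming bonds come between them? The mean share of their change in bond order that the two forming bonds have made at the transition state of the hydrogen member, 23%, and that at the transition state of the cyanomethyl member, 23%, are about the same. Where do the saddle points lie on the path? The transition state is early in both members. How evenly do the bonds change? The synchronicity at the transition state of the hydrogen member, 0.75, is larger than that at the transition state of the cyanomethyl member, 0.59. In the cyanomethyl member, which of the two is further along? At the transition state of the cyanomethyl member, C5-N8 is further along than S6-C3.

Where does each step end? The reaction energy in electronic energy between the separate, relaxed molecules of the two sides at ωB97M-V/def2-TZVP//B3LYP-D3(BJ)/def2-SVP in the gas phase for the hydrogen member, -46.9 kcal/mol, is higher than that for the cyanomethyl member, -52.6 kcal/mol. For a second look at the barrier of each member, the barrier in electronic energy above the separated molecules at B3LYP-D3(BJ)/def2-SVP in the gas phase for the hydrogen member, 0.9 kcal/mol, is higher than that for the cyanomethyl member, -7.1 kcal/mol.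

Does the S6-C3 distance at the transition state go along with the barrier here?

In this pair the lower barrier in electronic energy above the separated molecules at ωB97M-V/def2-TZVP//B3LYP-D3(BJ)/def2-SVP in the gas phase goes with the longer S6-C3 distance at the transition state.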